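This case starts from two separate molecules, an azide and an alkene, and the whole change is drawn in one line: `CSc1ccc([N:9]=[N+:7]=[N-:8])cc1.C/[CH:1]=[CH:3]\C=O>>CSc1ccc([N:9]2[N:7]=[N:8][C@H:3](C=O)[C@@H:1]2C)cc1`. As drawn, from left to right, this step is a 1,3-dipolar cycloaddition of an azide to an alkene.

Reading the left side atom by atom sets out what has to be followed. In `CSc1ccc([N:9]=[N+:7]=[N-:8])cc1` the chain of three nitrogens runs from N9, which is attached to the benzene ring, through N7 to the terminal N8, and the benzene ring carries a methylthio group at the position opposite N9. In `C/[CH:1]=[CH:3]\C=O` a double bond joins C1 and C3; C1 bears a methyl group, and C3 bears the carbonyl group. The right side of the drawing holds a ring of five atoms, three of them nitrogen and two of them carbon. Two bonds form, N9-C1 and N8-C3. N9-N7 drops to a single bond. C1-C3 drops to a single bond. Between N7 and N8 the drawing shows a double bond on the right side, and on the left side as well. The carbonyl group stays outside the new ring, attached to C3, and the methyl group stays on C1. The path in the calculation is the s-cis one: the carbonyl group on C3 has its oxygen on the same side of its bond to C3 as the double bond C1-C3.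

Two conventions apply from here on. Throughout, energies are given in electronic energy at B3LYP-D3(BJ)/def2-SVP in the gas phase, unless something else is named, and a barrier is counted from the complex of the two partners. Likewise, the charges are IAO charges and the bond orders are of Wiberg's kind, in the IAO basis.

Two pairs of atoms carry the story: N9 with C1, and N8 with C3. On the computed path, at 2% of the stretch of the path in which the bonds change the electronic energy at B3LYP-D3(BJ)/def2-SVP in the gas phase is 8.9 kcal/mol above the complex of the two partners, with N9-C1 at 2.50 Å (bond order 0.07), N8-C3 at 2.69 Å (0.04). The path has a single stage. Where does the transition state lie? The transition state comes at 47% of the stretch of the path in which the bonds change. How high is the barrier at that point? The calculation gives a barrier of 18.9 kcal/mol in electronic energy above the complex of the two partners at B3LYP-D3(BJ)/def2-SVP in the gas phase, and beside it stands a barrier of 22.6 kcal/mol in electronic energy above the complex of the two partners at ωB97M-V/def2-TZVP//B3LYP-D3(BJ)/def2-SVP in the gas phase. How far have the two forming bonds come there? The two forming bonds have made 37% of their change in bond order at the transition state, on average: by that measure (under 40% early, over 60% late) it is early; where it lies on the way, in per cent of the stretch, is another measure. For N9, C1, N8 and C3 at the saddle point, at 47% of the stretch of the path in which the bonds change the electronic energy at B3LYP-D3(BJ)/def2-SVP in the gas phase is 18.9 kcal/mol above the complex of the two partners, with N9-C1 at 2.07 Å (bond order 0.38), N8-C3 at 2.18 Å (0.34). Finally, the point at 47% of that stretch is not the path's end: its energy stands 33.4 kcal/mol above the minimum at the product end of the path. The step has a reaction energy of -14.5 kcal/mol in electronic energy between the minima at the two ends of the path at B3LYP-D3(BJ)/def2-SVP in the gas phase.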